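`Cc1ccc([C:8]#[N+:1][CH-:7][C:6](C)=[CH2:9])cc1`

What sits at the reacting atoms as drawn? C8 carries a para-tolyl group, C6 a methyl group, C7 one hydrogen, and C9 two hydrogens as the methylene end of the vinyl unit. You can read all of that from the labelled step: `Cc1ccc([C:8]#[N+:1][CH-:7][C:6](C)=[CH2:9])cc1>>Cc1ccc([C:8]2=[N:1][CH:7]=[C:6](C)[CH2:9]2)cc1`.

The step drawn here, read from left to right, is a 1,5-electrocyclisation of a C-vinyl nitrile ylide.

What does the reactant look like? It is an open chain in which C8 is triply bonded to N1, which bears a formal positive charge. N1 is singly bonded to C7, which bears a formal negative charge. C7 is singly bonded to C6, and C6 is doubly bonded to C9.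

Which bonds change? C8-C9 forms and closes the chain. C7-C6 rises to a double bond, and C6-C9 drops to a single bond. C8-N1 is drawn triple on the left and double on the right.

And what is new in the product? It has a five-membered ring with no formal charges, in which C9 is a ring methylene bonded to C8 and C6, and C8 bears the para-tolyl group.

Gas phase, electronic energies, barriers from the reactant at its lowest located minimum; the geometries come from B3LYP-D3(BJ)/def2-SVP.

At B3LYP-D3(BJ)/def2-SVP this step's barrier is 12.8 kcal/mol, at B3LYP-D3(BJ)/def2-TZVP 12.3 kcal/mol: a move by -0.5 kcal/mol.

The 73 steps of its class computed alike show -0.7 kcal/mol in the median for that change, eight of ten between -1.1 kcal/mol and -0.4 kcal/mol: this step lies inside that span.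

The barrier at B3LYP-D3(BJ)/def2-TZVP of a next step computed alike is estimated by its barrier at B3LYP-D3(BJ)/def2-SVP with the class's median added, give or take 0.4 kcal/mol: in the class itself that held for eight of ten or more of the steps.

With nothing added this step's barrier at B3LYP-D3(BJ)/def2-SVP lies 0.5 kcal/mol from the one at B3LYP-D3(BJ)/def2-TZVP; the class's median brings it to 12.1 kcal/mol, which is 0.2 kcal/mol off: within the allowance.

The 73 steps counted do not include this step.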